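`C[CH-:1][S@@+:3](C)[C:4](C)(C)[CH3:2]`

The ylide carbon C1 bears one methyl group and a formal negative charge. It sits on S3, which carries the formal positive charge, a methyl group and a tert-butyl group through C4. C2 is one methyl carbon of that tert-butyl group, and H2 is one of its hydrogens. The reaction as drawn is `C[CH-:1][S@@+:3](C)[C:4](C)(C)[CH3:2]>>C[CH2:1][S:3]C.C[C:4](C)=[CH2:2]`.

The step drawn here, read from left to right, is an alpha',beta elimination of a free sulfonium ylide over five centres, the ylide carbon taking the beta hydrogen, giving an alkene and a sulfide.

What has to change? H2-C1 forms, H2-C2 breaks and C4-S3 breaks, and C2-C4 rises to a double bond.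

What could be said before any energy is known? The forecaster pictured C1 as a strong base, since only the adjacent sulfur should stabilise it. The forecaster judged that a tertiary C4 would leave the C4-S3 bond weak and would help the barrier. Against this, the forecaster expected a cost from a bent hydrogen transfer and from bringing C1 close to a methyl hydrogen. The forecaster concluded that these opposing effects would fix its figure for the barrier. For the overall change, it reasoned that a species with separated charges and a poorly stabilised carbanion should give two neutral closed-shell molecules. It reasoned that a carbon-carbon pi bond and a new carbon-hydrogen bond should replace a carbon-sulfur bond and release energy, a tally that mistakenly leaves out the loss of the H2-C2 bond.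

Which energy is meant, and counted from where? The level is ωB97M-V/def2-TZVP//B3LYP-D3(BJ)/def2-SVP in the gas phase, the energies are given in electronic energy and a barrier is counted from the reactant at its lowest located minimum, unless something else is named.

How high is the saddle point? The calculation finds an 18.9 kcal/mol barrier at ωB97M-V/def2-TZVP//B3LYP-D3(BJ)/def2-SVP in the gas phase, in electronic energy, above the reactant at its lowest located minimum. The blind forecast of 19.0 kcal/mol for the barrier in electronic energy above the reactant at its lowest located minimum at ωB97M-V/def2-TZVP//B3LYP-D3(BJ)/def2-SVP in the gas phase came out 0.1 kcal/mol too high, which counts as a hit.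

Does that one height settle the matter? Vibrations have to be asked about next, and their first term brings a 16.9 kcal/mol barrier at ωB97M-V/def2-TZVP//B3LYP-D3(BJ)/def2-SVP in the gas phase, in electronic energy with zero-point energy, above the reactant at its lowest located minimum. Thermal terms then bring a 16.6 kcal/mol barrier at ωB97M-V/def2-TZVP//B3LYP-D3(BJ)/def2-SVP in the gas phase, in enthalpy, above the reactant at its lowest located minimum.

Is that the height a rate depends on? The height that enters a rate constant is the gap between the saddle point and the reactant once the thermal terms and the entropy are included. The harmonic treatment gives a 16.8 kcal/mol barrier at ωB97M-V/def2-TZVP//B3LYP-D3(BJ)/def2-SVP in the gas phase, in free energy (harmonic, 1 atm), above the reactant at its lowest located minimum. A second treatment of the low modes gives a 16.9 kcal/mol barrier at ωB97M-V/def2-TZVP//B3LYP-D3(BJ)/def2-SVP in the gas phase, in free energy (low modes after Grimme, 1 atm), above the reactant at its lowest located minimum.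

Does the standard state matter? The harmonic count now stands at a 16.8 kcal/mol barrier at ωB97M-V/def2-TZVP//B3LYP-D3(BJ)/def2-SVP in the gas phase, in free energy (harmonic, 1 M), above the reactant at its lowest located minimum. The count with the treated low modes stands at a 16.9 kcal/mol barrier at ωB97M-V/def2-TZVP//B3LYP-D3(BJ)/def2-SVP in the gas phase, in free energy (low modes after Grimme, 1 M), above the reactant at its lowest located minimum.

From where else could the climb be counted? The path as calculated brings an 18.7 kcal/mol barrier at ωB97M-V/def2-TZVP//B3LYP-D3(BJ)/def2-SVP in the gas phase, in electronic energy, above the minimum at the reactant end of the path.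

Where does the step lead? The step comes to a -36.8 kcal/mol reaction energy at ωB97M-V/def2-TZVP//B3LYP-D3(BJ)/def2-SVP in the gas phase, in electronic energy, between the minima at the two ends of the path. A second figure is a -39.3 kcal/mol reaction energy at B3LYP-D3(BJ)/def2-SVP in the gas phase, in electronic energy, between the minima at the two ends of the path. A third figure is a -32.0 kcal/mol reaction energy at ωB97M-V/def2-TZVP//B3LYP-D3(BJ)/def2-SVP in the gas phase, in electronic energy, between the separate, relaxed molecules of the two sides. The blind forecast of -36.0 kcal/mol for the reaction energy in electronic energy between the separate, relaxed molecules of the two sides at ωB97M-V/def2-TZVP//B3LYP-D3(BJ)/def2-SVP in the gas phase came out 4.0 kcal/mol too low.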